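How high is the barrier when the substrate meets the bromoethane?

The step reads `c1c(-c2ccc(cc2)OC)ccc(-n2ccc3c2[c:8](c(C#N)c(=O)[nH]3)[O-:9])c1.C[CH2:5][Br:1]>>[CH2:5]([O:9][c:8]1c2c([nH]c(=O)c1C#N)ccn2-c1ccc(cc1)-c1ccc(cc1)OC)C.[Br-:1]`. As drawn, the step is a displacement of halide from an alkyl halide by an aryloxide.

Which bonds have to change? O9-C5 forms and C5-Br1 breaks. On the left, O9 bears the negative charge of the substrate, and C5 is the methylene carbon of the bromoethane. On the right, O9 carries the ethyl group and Br1 stands alone as bromide.

What sits around the reacting atoms? The core of the substrate is a six-membered ring fused to a five-membered ring. The first of these rings holds a carbonyl group and a nitrogen with its hydrogen. The nitrogen of the second ring carries two linked benzene rings that end in a methoxy group. O9 is bonded to C8, a carbon of the first ring. One ring neighbour of C8 bears the cyano group, and the other is a fusion carbon. On the other partner, C5 bears a methyl group, two hydrogens and Br1.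

How long are the two reacting bonds at the transition state? The calculation places C5-Br1 at 1.98 Å at the start of the path. The computed saddle point has O9-C5 measuring 1.98 Å and C5-Br1 at 2.56 Å in the transition structure. For the new bond, the computed structures give O9-C5 of length 1.47 Å at the path's product end.

What do these lengths amount to as bond orders? Here, GFN2-xTB gave charges and Wiberg bond orders. The saddle point has O9-C5 with a bond order of 0.34 at the saddle point and C5-Br1 with a bond order of 0.45.

And what of the bond that joins O9 to the ring, drawn single on both sides? The same structure has C8-O9 with a bond order of 1.35.

Which partner gives electrons, and which receives them? In the calculation, the substrate has given up charge at the transition state, and the bromoethane has taken up charge at the saddle point.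

That leaves the question from the opening line. Energies and coordinates were computed with OrbMol v2, which is a neural network potential. As for the height, barriers count from the two partners' complex, in gas-phase electronic energy, unless said otherwise. This step carries a 22.0 kcal/mol barrier in the calculation. One initial conformer underlies the barrier. The potential approximates ωB97M-V with def2-TZVPD.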